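Start with the bonds to be made and broken, labelled on the reacting atoms of this drawing: `CC(C)(C)S(=O)(=O)[N:7]=[S@@:5](C)[CH2:9][CH3:3]>>[CH2:3]=[CH2:9].CC(C)(C)S(=O)(=O)[NH:7][S:5]C`. The step drawn here, read from left to right, is a syn elimination of a sulfilimine over five centres, the nitrogen taking the beta hydrogen, giving an alkene and a sulfenamide. The new bond on the product side is H3-N7. Two bonds are gone: H3-C3, which held this hydrogen on the ethyl group's methyl carbon, and C9-S5, which held the ethyl group on sulfur. C3-C9, a single bond in the ethyl group, rises to a double bond.

The left side is one molecule, a sulfilimine. Its sulfur, S5, carries an ethyl group and a methyl group, and its nitrogen, N7, carries a tert-butylsulfonyl group. S5 is drawn as a stereocentre. In the ethyl group, C9 is the methylene carbon bound to S5, and C3 is the methyl carbon, with H3 as one of its three hydrogens. N7 has no hydrogen on this side.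

The right side is two molecules. One is ethene, with C3 and C9 as its two methylene ends. The other is the sulfenamide, in which N7 bears the former H3. The link between sulfur and nitrogen is drawn double in the sulfilimine and single in the sulfenamide. S5 has two neighbours in the sulfenamide, and no stereocentre is drawn there.

Both reaction energies are taken between the separate, relaxed molecules of the two sides, the reactant side's energy being taken off the product side's; the class is one in which one molecule becomes two; the level is B3LYP-D3(BJ)/def2-SVP in the gas phase, for geometries and harmonic frequencies too; free energies are for ideal gases at 298.15 K, each species at 1 atm. This step's reaction energy is 3.1 kcal/mol in electronic energy and -11.1 kcal/mol in free energy: a correction of -14.2 kcal/mol. One molecule ends as two, so vibration has turned into free motion: the entropy term alone comes to -12.1 kcal/mol; the remaining -2.1 kcal/mol of the correction comes from zero-point energy and thermal enthalpy. For the 8,144 computed steps of whatever class in which one molecule becomes two, the largest with 24 non-hydrogen atoms, the median correction is -15.1 kcal/mol, four in five from -17.1 kcal/mol to -13.3 kcal/mol; without a class to go by, the estimate is the electronic reaction energy less 15.1 kcal/mol, give or take 2.0 kcal/mol. That margin comes from the steps counted, most of which lose a small molecule, and does not hold for every class: many steps that split a molecule take off about 18 kcal/mol. For the 39 steps counted in this class alone the correction has a median of -14.2 kcal/mol and spans -15.4 kcal/mol to -13.5 kcal/mol in four cases of five; the step told here stands inside that range. The class's rule gives a further step's reaction energy in free energy as its electronic reaction energy less 14.2 kcal/mol, give or take 1.2 kcal/mol, that range's farthest reach from its median; neither margin says how accurate a reaction energy is at this level: each measures the spread of the correction. On this step the coarser rule gives -12.0 kcal/mol against -11.1 kcal/mol computed: 0.9 kcal/mol apart, inside the coarser rule's margin of 2.0 kcal/mol. With the class's median, 3.1 kcal/mol less 14.2 kcal/mol, the estimate for this step, -11.1 kcal/mol, meets the computed value to the tenth; of the two the class's rule lands nearer.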